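Take the reaction as drawn, `COC(OC)[C:4]1([S@@:7](C)=[O:8])CC[CH2:2]1>>COC(OC)[C:4]1=[CH:2]CC1.C[S:7][OH:8]`, and look at what sits on the reacting atoms. C4 is a carbon of a four-membered ring, and beyond its two ring bonds it carries a dimethoxymethyl group and a methylsulfinyl group, bound through S7. What stands next to it? C2, a ring methylene joined directly to C4, with H2 as one of its two hydrogens. And what does S7 bear? Its methyl group and the oxygen O8, drawn with a double bond. The step drawn here, read from left to right, is a sulfoxide syn elimination. Which bonds change, then? The C2-H2 bond breaks, the new H2-O8 bond forms, and the C4-S7 bond breaks. C2-C4 rises to a double bond. What do you have on the right? Two molecules. One is the cyclobutene `COC(OC)[C:4]1=[CH:2]CC1`, in which C4 now bears the dimethoxymethyl group as its one substituent and C2 has one hydrogen. The other is `C[S:7][OH:8]`, in which S7 is singly bound to O8 and O8 bears the former H2. Gas phase, electronic energies, barriers from the reactant at its lowest located minimum; the geometries come from B3LYP-D3(BJ)/def2-SVP. Between M06-2X/def2-TZVP and ωB97M-V/def2-TZVP this step's barrier moves by +2.0 kcal/mol: from 37.5 kcal/mol to 39.5 kcal/mol. In its class 121 steps are computed alike, median move +1.5 kcal/mol; eight of ten moves range from +1.0 kcal/mol to +1.8 kcal/mol: this step lies over the upper end of that span. For a next step of this class computed alike, add the class's median to its barrier at M06-2X/def2-TZVP and allow 0.5 kcal/mol either way for the barrier at ωB97M-V/def2-TZVP: it held in eight of ten or more of these steps. This step's own two misses: 2.0 kcal/mol with nothing added, 0.5 kcal/mol with the median added (39.0 kcal/mol against 39.5 kcal/mol); the second is within the allowance; the allowance is the greater distance from the median to an end of the span, so a step past the end nearer the median may still lie within it. This step is not among the 121 steps counted.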